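Which bonds have to be made and broken in `CC[C:5](C)=[C:9]=O.O=[C:2]=[CH:6]Br>>CC[C@:5]1(C)[C:9](=O)[C@@H:6](Br)[C:2]1=O`, and how large is the barrier of this step?

As drawn, from left to right, this step is a [2+2] cycloaddition of two ketenes to a cyclobutane-1,3-dione.

Two bonds have to be made: C5-C2 and C9-C6. No bond has to be broken outright. What gives way is one double bond in each molecule: C5-C9 drops to a single bond, and C6-C2 drops to a single bond.

Now take the two partners in turn. The first molecule, `CC[C:5](C)=[C:9]=O`, is ethylmethylketene, a chain of C5, C9 and oxygen joined by two double bonds. C5 is the end carbon and carries an ethyl group and a methyl group, with no hydrogen on it. C9 is the middle atom of the chain and bears the oxygen. The second molecule, `O=[C:2]=[CH:6]Br`, is bromoketene, with the same kind of chain built from C6, C2 and oxygen. C6 carries a bromine atom and a hydrogen, and C2 bears the oxygen.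

The new bonds pair the atoms crosswise. The end carbon C5 of one ketene bonds to C2, the oxygen-bearing carbon of the other, and the end carbon C6 bonds to C9. Each molecule uses its carbon-carbon double bond, and both carbon-oxygen double bonds remain as drawn.

The product, `CC[C@:5]1(C)[C:9](=O)[C@@H:6](Br)[C:2]1=O`, has a new four-membered ring that runs C5, C9, C6, C2. C9 and C2 are now ring ketone carbons, C5 bears the ethyl and methyl groups, and C6 bears the bromine and the hydrogen.

The geometries come from B3LYP-D3(BJ)/def2-SVP; the barriers, electronic energies in the gas phase, count from the separated molecules. Between B3LYP-D3(BJ)/def2-SVP and B3LYP-D3(BJ)/def2-TZVP this step's barrier moves by +2.8 kcal/mol: from 5.7 kcal/mol to 8.5 kcal/mol. In its class, 99 steps computed alike, the same change comes to +3.0 kcal/mol in the median and to between +1.7 kcal/mol and +4.0 kcal/mol in eight of ten: this step lies inside that span. For a next step of this class computed alike: add the class's median to the barrier at B3LYP-D3(BJ)/def2-SVP and allow for 1.3 kcal/mol: in eight of ten or more of these steps the sum lay that near the barrier at B3LYP-D3(BJ)/def2-TZVP. For this step too the sum came within the allowance: 8.7 kcal/mol, 0.2 kcal/mol from its barrier at B3LYP-D3(BJ)/def2-TZVP; without the median added the miss is 2.8 kcal/mol; this step is itself among the 99 steps counted.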